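Read from the left side of `C[SiH:4](C)[O:1]/[CH:5]=[CH:8]\[C:6](c1ccc(Cl)cc1)=[O:7]>>C[SiH:4](C)[O:7]/[C:6](c1ccc(Cl)cc1)=[CH:8]\[CH:5]=[O:1]`, the reactant has a silicon atom, Si4, that carries two methyl groups and one hydrogen and is bonded to O1. As drawn, from left to right, this step is a 1,5-shift of a silyl group between the two oxygens of a silyl enol ether of a 1,3-dicarbonyl compound. The oxygen O1 is bonded to C5, a carbon that bears one hydrogen and is joined by a double bond to C8, which also bears one hydrogen. C8 is bonded to C6, the carbonyl carbon of an aryl ketone; C6 carries O7 as its carbonyl oxygen and a para-chlorophenyl group as its other substituent. Three carbons, C5, C8 and C6, stand between the two oxygens. Si4 passes from O1 to O7: the O1-Si4 bond breaks and the O7-Si4 bond forms. C5-O1 rises to a double bond, and O7-C6 drops to a single bond. C6-C8 rises to a double bond, and C8-C5 drops to a single bond. In the product, C5 with its one hydrogen and O1 makes up an aldehyde group attached to C8. C6 bears the silylated oxygen O7 and the para-chlorophenyl group, and it is the aryl-bearing end of the carbon-carbon double bond of a silyl enol ether. A solvent model enters by single points alone, on the geometries optimised in the gas phase; as its zero a barrier has the reactant at its lowest located minimum; all barriers rest on electronic energies from B3LYP-D3(BJ)/def2-SVP. In a conductor-like polarizable continuum model of acetonitrile this step's barrier is 6.8 kcal/mol; in the SMD (solvation model based on density) continuum model of acetonitrile it is 6.6 kcal/mol; that makes a shift of -0.2 kcal/mol. Across the 171 steps counted in this class, the shift of the barrier has -0.2 kcal/mol as its median and -0.3 kcal/mol to -0.2 kcal/mol as the span of eight in ten; this step, itself counted, lies at the upper edge of that span. If a further step of this class is in question, the class's rule gives that step's barrier in the SMD model of acetonitrile as the one in the conductor-like model of acetonitrile less 0.2 kcal/mol, plus or minus 0.1 kcal/mol (so far does the span reach from its median); the margin is on the shift alone, not on how true either model is. For the step at hand, 6.8 kcal/mol less 0.2 kcal/mol gives 6.6 kcal/mol, the very value computed in the SMD model of acetonitrile, to the tenth; had nothing been taken off, 0.2 kcal/mol would lie between the two.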